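`C[C:3]#[CH:6].C1COC([S:7][OH:4])O1>>C/[CH:3]=[CH:6]/[S@:7](C1OCCO1)=[O:4]`

`C[C:3]#[CH:6].C1CCC([S:7][OH:4])C1>>C/[CH:3]=[CH:6]/[S@:7](C1CCCC1)=[O:4]`

The pair shown is made of two reactions of a single class: each time, from left to right as drawn, a syn addition of a sulfenic acid to an alkyne over five centres, giving the vinyl sulfoxide.

Both reactions start from the same alkyne, propyne, `[CH:6]#[C:3]C`: C3 carries the methyl group, and C6 is the terminal carbon with its hydrogen. Its partner on the left-hand side is a sulfenic acid, in which S7 holds O4, with H4 on O4, and one ring group: `[OH:4][S:7]C1OCCO1` in the 1,3-dioxolan-2-yl member, `[OH:4][S:7]C1CCCC1` in the cyclopentyl member. The right-hand side of each reaction is a single molecule, a vinyl sulfoxide: `C/[CH:3]=[CH:6]/[S@@:7](=[O:4])C1OCCO1` for the 1,3-dioxolan-2-yl member, `C/[CH:3]=[CH:6]/[S@@:7](=[O:4])C1CCCC1` for the cyclopentyl member. In both members two bonds form and one breaks: C3-H4 and C6-S7 are new, and O4-H4 is gone. C3-C6, a triple bond on the left, is drawn as a double bond on the right. The sulfur-oxygen bond, single on the left, is drawn double on the right. The one change between the members is the group on S7. S7 is itself an atom whose bonds change, and on both sides the group is bound directly to it through a ring carbon. In the 1,3-dioxolan-2-yl member that carbon stands between the two oxygens of a five-membered ring; in the cyclopentyl member the five-membered ring is all carbon.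

The reaction energies compared are electronic ones, for the gas phase; two reaction energies within 1.0 kcal/mol of each other are too close to call; otherwise the more negative one is named as the lower; a reaction energy is, for both members, the difference between the separate, relaxed molecules of the two sides, left-hand side subtracted from right-hand side; reactants and products keep the structures optimised at B3LYP-D3(BJ)/def2-SVP, at whichever level their energy is computed.

At M06-2X/def2-TZVP the 1,3-dioxolan-2-yl member shows a reaction energy of -25.3 kcal/mol, the cyclopentyl member one of -27.9 kcal/mol; the cyclopentyl member's reaction energy is the lower of the two, by 2.6 kcal/mol.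

The reaction energies at ωB97M-V/def2-TZVP are -27.7 kcal/mol (the 1,3-dioxolan-2-yl member) and -30.7 kcal/mol (the cyclopentyl member); the two differ by 3.0 kcal/mol, with the cyclopentyl member the lower.

Run the cyclopentyl member's reaction forwards and the 1,3-dioxolan-2-yl member's backwards, on paper: the energy of that exchange is the cyclopentyl member's reaction energy less the 1,3-dioxolan-2-yl member's.

On going from M06-2X/def2-TZVP to ωB97M-V/def2-TZVP the reaction energy of the 1,3-dioxolan-2-yl member shifts by -2.4 kcal/mol, the one of the cyclopentyl member by -2.8 kcal/mol; the difference was -2.6 kcal/mol and becomes -3.0 kcal/mol: a change of 0.4 kcal/mol.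

From 200 reactions of this class 279 pairs were formed and counted: the median sizes are 2.9 kcal/mol for the shift of a reaction energy and 0.2 kcal/mol for the change of a difference; in eight pairs out of ten the change stays at 0.7 kcal/mol or less; a lower member can be named at M06-2X/def2-TZVP in 184 pairs: at ωB97M-V/def2-TZVP the same member is lower in 170, the other in none, and the call is too close in 14; the pairs counted for the class include this pair.

For a pair of the class that was not counted, the difference at M06-2X/def2-TZVP is kept as the estimate at ωB97M-V/def2-TZVP, with 0.7 kcal/mol either way covering eight cases out of ten; of the 184 ranked pairs the ranking survives in 170; single reaction energies are shifted at least twice as much, 2.9 kcal/mol against 0.2 kcal/mol in the median; the 0.7 kcal/mol reflects how the differences scatter, not how accurate either level is.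

This pair's own difference changes by 0.4 kcal/mol between the two settings, within the rule's 0.7 kcal/mol; and the cyclopentyl member keeps the lower reaction energy from M06-2X/def2-TZVP to ωB97M-V/def2-TZVP.

How often such an estimate holds was counted on some computed cases of the class; for further cases it may hold less often.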